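`[Br-:6].C1CC[CH:9]([Br:4])C1`

Notes to self on the bromide exchange at cyclopentyl bromide. Bonds: Br6-C9 forms, C9-Br4 breaks. That is the whole list of changes. The reaction as labelled is `[Br-:6].C1CC[CH:9]([Br:4])C1>>C1CC[CH:9]([Br:6])C1.[Br-:4]`.

What the structures say. The free bromide `[Br-:6]` carries the negative charge at the start. The partner is `C1CC[CH:9]([Br:4])C1`, a five-membered carbon ring in which C9 bears one hydrogen, Br4 and two ring carbons. On the product side the ring is `C1CC[CH:9]([Br:6])C1` and the anion is `[Br-:4]`. So the charge ends up on the bromine that leaves, and reactant and product are the same compound, told apart only by the labels. The ring bonds and the hydrogen on C9 stay as drawn.

Questions to carry along the path. How high is the barrier? Where in the stretch of bond change does the transition state lie? Do the two bonds at C9 change together or one after the other? Does the path run through in one go?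

Conventions, so that I do not mix them up later. For energies, the level is B3LYP-D3(BJ)/ma-def2-SVP (no p functions on hydrogen) in a conductor-like polarizable continuum model of acetonitrile and the energies are given in electronic energy, unless something else is named; a barrier is counted from the complex of the two partners; the geometries were optimised in that medium too. For bonding, charges are IAO charges and bond orders are Wiberg bond orders in the IAO basis.

Now the walk from the reactant end. The thing to look at here is where the two bromines stand relative to C9, and what the energy already is. 1% into the stretch of the path in which the bonds change, the electronic energy at B3LYP-D3(BJ)/ma-def2-SVP (no p functions on hydrogen) in a conductor-like polarizable continuum model of acetonitrile stands at 5.6 kcal/mol above the complex of the two partners; Br6-C9 is 3.41 Å long (bond order 0.02), C9-Br4 is 2.21 Å long (0.82).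

Next stop is the top. As to its place, the transition state comes at 50% of the stretch of the path in which the bonds change. By the other yardstick, judged by how far the bond changes have come, the transition state is central. The height of the climb comes out as a barrier of 16.8 kcal/mol in electronic energy above the complex of the two partners at B3LYP-D3(BJ)/ma-def2-SVP (no p functions on hydrogen) in a conductor-like polarizable continuum model of acetonitrile. On the same geometries the calculation also gives a barrier of 21.0 kcal/mol in electronic energy above the complex of the two partners at ωB97M-V/def2-TZVP//B3LYP-D3(BJ)/ma-def2-SVP (no p functions on hydrogen) in a conductor-like polarizable continuum model of acetonitrile. Keep both values side by side when I come back to this; each goes with its own method.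

Then the product end. Same things to check: the two distances from C9 to the bromines, their bond orders, and the energy. 99% into the stretch of the path in which the bonds change, the electronic energy at B3LYP-D3(BJ)/ma-def2-SVP (no p functions on hydrogen) in a conductor-like polarizable continuum model of acetonitrile stands at 6.0 kcal/mol above the complex of the two partners; Br6-C9 is 2.22 Å long (bond order 0.81), C9-Br4 is 3.39 Å long (0.02).

On the shape of the whole profile, the path runs in one stage.

That leaves the timing of the two bonds. Each one has a halfway mark along the stretch, and the two marks can be set next to each other. For the leaving bromine, C9-Br4 is half changed at 37% of the stretch of the path in which the bonds change. For the incoming bromine, Br6-C9 is half changed at 64% of that stretch. At the top itself, at the transition state, Br6-C9 is less advanced than C9-Br4. And for the sequence over the full stretch, along the path C9-Br4 changes before Br6-C9.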